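`O=[S@@:8]1[CH2:9][CH:7]=[CH:6][C@H:4](c2ccncc2)[O:3]1`

C9-S8 and C4-O3 are the two bonds to break in `O=[S@@:8]1[CH2:9][CH:7]=[CH:6][C@H:4](c2ccncc2)[O:3]1>>O=[S:8]=[O:3].c1cc(/[CH:4]=[CH:6]/[CH:7]=[CH2:9])ccn1`. As drawn, from left to right, this step is a retro-hetero-Diels-Alder loss of sulfur dioxide from a sultine to a diene.

Left side first: one molecule, with a six-membered ring drawn as S8, C9, C7, C6, C4, O3 and back to S8. S8 carries an exocyclic oxygen on a double bond and is drawn as a stereocentre. C4 is a stereocentre too: it bears one hydrogen and a pyridine ring, joined through the ring carbon para to the nitrogen. C9 is a methylene, and C7 and C6 each carry one hydrogen, joined by the ring's carbon-carbon double bond. Right side: two molecules. One is sulfur dioxide, with S8 double-bonded to O3 and to the oxygen it already had. The other is the open-chain diene, with the pyridine ring on C4 at one end and a terminal methylene, C9, at the other. Losing C9-S8 and C4-O3 cuts the six-membered ring in two places. No pair of atoms that was apart on the left is bonded on the right. C9-C7 rises to a double bond, and C6-C4 rises to a double bond, drawn trans. O3-S8 rises to a double bond. C7-C6 drops to a single bond.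

Reaction energies are differences between the separate, relaxed molecules of the two sides; both levels are run on one set of geometries, from B3LYP-D3(BJ)/def2-SVP; the energies are electronic, in the gas phase. For this step the calculation gives a reaction energy of 9.9 kcal/mol at B3LYP-D3(BJ)/def2-SVP and of -1.1 kcal/mol at B3LYP-D3(BJ)/def2-TZVP, a shift of -11.0 kcal/mol; so the reaction energy changes sign with the level. In this class, with 326 steps counted, the same change of level shifts the reaction energy by -10.8 kcal/mol in the median, by -11.6 kcal/mol to -10.1 kcal/mol in eight of ten; this step is among those counted and lies inside that span. As to a further step of the class, take 10.8 kcal/mol off the value at B3LYP-D3(BJ)/def2-SVP, and the result estimates that step's reaction energy at B3LYP-D3(BJ)/def2-TZVP, give or take 0.8 kcal/mol, that span's farthest reach from its median; the margin tells how well the one level can stand in for the other in this class, not how accurate either is. On this step: 9.9 kcal/mol less 10.8 kcal/mol gives -0.9 kcal/mol, where B3LYP-D3(BJ)/def2-TZVP gives -1.1 kcal/mol, 0.2 kcal/mol away, inside the margin.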